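Which bonds are made and broken in `CC(C)(C)O[C:4]1=[CH:8][C:5](=O)[C@@H:3]1C#N>>CC(C)(C)O/[C:4]([CH:8]=[C:5]=O)=[CH:3]\C#N`, and what barrier does this step have?

As drawn, from left to right, this step is an electrocyclic ring opening of a cyclobutenone to a vinylketene.

C5-C3 breaks, and it is the one bond that goes. No bond forms between atoms that stand apart in the reactant. The other three changes are changes of order in bonds that already exist: C5-C8 rises to a double bond, C4-C3 rises to a double bond, and C8-C4 drops to a single bond.

Now the reactant, atom by atom. Its ring has four members: C4 is bonded to C3 and C8, and C5 is bonded to C8 and C3. The double bond of the ring joins C4 and C8. C4 carries the tert-butoxy group through its oxygen, and C8 carries one hydrogen. C5 is the carbonyl carbon, with its oxygen outside the ring. C3 is a saturated carbon with one hydrogen and the cyano group, and it is the one stereocentre of the molecule, drawn with a defined configuration. The bond that breaks therefore joins the carbonyl carbon to the carbon that carries the cyano group.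

The product has no ring. New in it are the ketene unit, where C5 bears its oxygen and a double bond to C8, and the double bond between C4 and C3. C3 now bears its hydrogen and the cyano group on a double-bonded carbon and is no longer a stereocentre, and C4 bears the tert-butoxy group and the chain that ends in the ketene.

Counted from the minimum at the reactant end of the path: electronic energies, gas phase, geometries from B3LYP-D3(BJ)/def2-SVP throughout.

This step's barrier is 16.5 kcal/mol at B3LYP-D3(BJ)/def2-SVP and 20.6 kcal/mol at ωB97M-V/def2-TZVP: it moves by +4.1 kcal/mol.

The 91 steps of its class computed alike show +4.1 kcal/mol in the median for that change, eight of ten between +2.9 kcal/mol and +5.2 kcal/mol: this step lies inside that span.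

What to allow for on a next step of this class computed alike: 1.2 kcal/mol around the barrier at B3LYP-D3(BJ)/def2-SVP with the class's median added, as in eight of ten or more of these steps.

Tried on this step: 20.6 kcal/mol expected, 20.6 kcal/mol found at ωB97M-V/def2-TZVP: off by 0.0 kcal/mol, inside the allowance.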